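Which bonds have to be made and broken in the step `CC(C)(C)[C:8]#[N+:7][CH2-:9].C[CH:2]=[O:6]>>CC(C)(C)[C:8]1=[N:7][CH2:9][O:6][C@H:2]1C`, and what stands at each reacting atom?

The step drawn here, read from left to right, is a 1,3-dipolar cycloaddition of a nitrile ylide to a carbonyl group.

C8-C2 and C9-O6 are the two new bonds on the product side, and no atom leaves its partner in the step. C2-O6 drops to a single bond. The carbon-nitrogen triple bond at C8 is drawn as a double bond in the product. On the left, the ylide carries a reacting chain of three atoms, C8, N7 and C9. C8 bears a tert-butyl group, and N7, its neighbour, carries a formal positive charge. C9 is a methylene end with a formal negative charge. Its partner is acetaldehyde, in which C2 bears a methyl group and one hydrogen and is doubly bonded to O6. On the right stands one molecule with no formal charges, built on a five-membered ring of C8, N7, C9, O6 and C2. C9 is a ring methylene between N7 and O6. C2 has four different neighbours, the methyl group, a hydrogen, O6 and C8, and is drawn as a stereocentre with one configuration.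

Each reaction energy is taken between the separate, relaxed molecules of the two sides; electronic energies in the gas phase are used throughout; the geometries come from B3LYP-D3(BJ)/def2-SVP and stay the same at both levels. This step's reaction energy reads -55.2 kcal/mol at B3LYP-D3(BJ)/def2-SVP and -61.4 kcal/mol at ωB97M-V/def2-TZVP; the shift is -6.2 kcal/mol. In this class, with 51 steps counted, the median shift is -6.0 kcal/mol, with eight of ten between -6.5 kcal/mol and -5.2 kcal/mol; among those counted, this step lies inside that span. For a further step in this class, the estimate of the reaction energy at ωB97M-V/def2-TZVP is the value at B3LYP-D3(BJ)/def2-SVP less 6.0 kcal/mol, usually to within 0.8 kcal/mol, that span's farthest reach from its median; it is the shift's spread that the margin measures: how near either level comes to the true value is another matter. This step by the rule: -55.2 kcal/mol less 6.0 kcal/mol comes to -61.2 kcal/mol; the value computed at ωB97M-V/def2-TZVP is -61.4 kcal/mol, a gap of 0.2 kcal/mol, inside the margin.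

How often such an estimate holds was counted on some computed cases of the class; for further cases it may hold less often.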